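The question is how high the barrier of the step below comes out at several levels of theory, and how far those numbers differ from level to level.

The step is `C[C:4](=[CH2:6])[C:7](F)=[CH2:2].FC[CH:8]=[O:3]>>C[C:4]1=[C:7](F)[CH2:2][O:3][C@@H:8](CF)[CH2:6]1`. C4 carries a methyl group and C7 carries a fluorine, and these two carbons are bonded to each other. C6 stands next to C4 and C2 stands next to C7, and both are methylene ends. The carbonyl carbon C8 carries a hydrogen and a fluoromethyl group and is doubly bonded to O3. Two bonds form, C6-C8 and C2-O3, and the product holds a ring of six atoms. C4-C7 rises to a double bond. C6-C4 drops to a single bond, C7-C2 drops to a single bond, and C8-O3 drops to a single bond.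

The step drawn here, read from left to right, is a hetero-Diels-Alder reaction of a diene with a heterodienophile.

At the saddle point the reacting atoms form a ring of six atoms, and the shape is exo. That saddle point and the minima on both sides were optimised at B3LYP-D3(BJ)/def2-SVP, and every other level here is a single point on those geometries. What barrier does each level give for this step? What reaction energy does each give? How far does each level stand from the geometry's own?

Unless something else is named, an energy here is an electronic energy at B3LYP-D3(BJ)/def2-SVP in the gas phase and a barrier is counted from the separated molecules. The geometry's own level gives a barrier that comes to 19.2 kcal/mol in electronic energy above the separated molecules at B3LYP-D3(BJ)/def2-SVP in the gas phase. Next stands a barrier that comes to 25.3 kcal/mol in electronic energy above the separated molecules at B3LYP/def2-SVP//B3LYP-D3(BJ)/def2-SVP in the gas phase. A third level shows a barrier that comes to 23.2 kcal/mol in electronic energy above the separated molecules at B3LYP-D3(BJ)/def2-TZVP//B3LYP-D3(BJ)/def2-SVP in the gas phase. The fourth calculation has a barrier that comes to 24.4 kcal/mol in electronic energy above the separated molecules at M06-2X/6-311+G(d,p)//B3LYP-D3(BJ)/def2-SVP in the gas phase. The series closes with a barrier that comes to 25.8 kcal/mol in electronic energy above the separated molecules at M06-2X/def2-TZVP//B3LYP-D3(BJ)/def2-SVP in the gas phase.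

Now the reaction energies, taken in the same order of levels. The step starts from a reaction energy of -29.9 kcal/mol in electronic energy between the separate, relaxed molecules of the two sides at B3LYP-D3(BJ)/def2-SVP in the gas phase. Next stands a reaction energy of -24.8 kcal/mol in electronic energy between the separate, relaxed molecules of the two sides at B3LYP/def2-SVP//B3LYP-D3(BJ)/def2-SVP in the gas phase. The third entry is a reaction energy of -22.4 kcal/mol in electronic energy between the separate, relaxed molecules of the two sides at B3LYP-D3(BJ)/def2-TZVP//B3LYP-D3(BJ)/def2-SVP in the gas phase. The fourth is a reaction energy of -30.5 kcal/mol in electronic energy between the separate, relaxed molecules of the two sides at M06-2X/6-311+G(d,p)//B3LYP-D3(BJ)/def2-SVP in the gas phase. The series closes with a reaction energy of -29.9 kcal/mol in electronic energy between the separate, relaxed molecules of the two sides at M06-2X/def2-TZVP//B3LYP-D3(BJ)/def2-SVP in the gas phase.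

That leaves the distance of each level from the geometry's own, for the barrier of this one saddle point. Set against B3LYP-D3(BJ)/def2-SVP, B3LYP/def2-SVP//B3LYP-D3(BJ)/def2-SVP raises the barrier, counted from the separated molecules, by 6.1 kcal/mol; both barriers are in electronic energy in the gas phase. For the third level, set against B3LYP-D3(BJ)/def2-SVP, B3LYP-D3(BJ)/def2-TZVP//B3LYP-D3(BJ)/def2-SVP raises the barrier, counted from the separated molecules, by 4.0 kcal/mol; both barriers are in electronic energy in the gas phase. For the fourth, set against B3LYP-D3(BJ)/def2-SVP, M06-2X/6-311+G(d,p)//B3LYP-D3(BJ)/def2-SVP raises the barrier, counted from the separated molecules, by 5.2 kcal/mol; both barriers are in electronic energy in the gas phase. For the fifth, set against B3LYP-D3(BJ)/def2-SVP, M06-2X/def2-TZVP//B3LYP-D3(BJ)/def2-SVP raises the barrier, counted from the separated molecules, by 6.6 kcal/mol; both barriers are in electronic energy in the gas phase.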